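`FC(F)(F)/[CH:9]=[CH:7]/[CH:3]=[CH2:8].O=C1OCC[C:1]1=[CH2:6]`

Six atoms make the ring in which the bonds change: C8, C3, C7 and C9 from the diene, C1 and C6 from the dienophile. The diene is `FC(F)(F)/[CH:9]=[CH:7]/[CH:3]=[CH2:8]`, with the trifluoromethyl group on C9 and a plain methylene end at C8. The dienophile is `O=C1OCC[C:1]1=[CH2:6]`, a five-membered ring in which C1 stands next to the carbonyl group and carries the methylene carbon C6 by a double bond.

Two new bonds have to form, and the two ends of the diene can meet the two ends of the dienophile in two ways. On the ortho paths, C8-C6 and C9-C1 form, as in `FC(F)(F)/[CH:9]=[CH:7]/[CH:3]=[CH2:8].O=C1OCC[C:1]1=[CH2:6]>>O=C1OCC[C@:1]12[C@H:9](C(F)(F)F)[CH:7]=[CH:3][CH2:8][CH2:6]2`. On the meta paths, C8-C1 and C9-C6 form, as in `FC(F)(F)/[CH:9]=[CH:7]/[CH:3]=[CH2:8].O=C1OCC[C:1]1=[CH2:6]>>O=C1OCC[C@@:1]12[CH2:8][CH:3]=[CH:7][C@@H:9](C(F)(F)F)[CH2:6]2`. Whichever pairing it is, C3-C7 rises to a double bond, C8-C3 and C7-C9 drop to single bonds, and C1-C6 drops to a single bond. C1 ends up shared between the old five-membered ring and a new six-membered ring. On the ortho paths C9 is bonded straight to C1, and on the meta paths C6 stands between them.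

Each pairing then comes in two shapes. In the endo shape the carbonyl group in the dienophile's ring, next to C1, points towards the diene's two inner carbons, C3 and C7; in the exo shape it points away from them. That gives four products: `O=C1OCC[C@@]12CCC=C[C@H]2C(F)(F)F` from endo ortho, `O=C1OCC[C@@]12CC=C[C@@H](C(F)(F)F)C2` from endo meta, `O=C1OCC[C@@]12CCC=C[C@@H]2C(F)(F)F` from exo ortho and `O=C1OCC[C@@]12CC=C[C@H](C(F)(F)F)C2` from exo meta.

How far has each new bond come at each transition state? How high is each barrier? And what goes along with the barrier across the four paths? To follow the bonds, a word on the yardstick: the charges are IAO charges and the bond orders are of Wiberg's kind, in the IAO basis, at B3LYP-D3(BJ)/def2-SVP.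

Take the endo ortho path. Here C8-C6 has made 47% of its change in bond order at the transition state of the endo ortho path, and C9-C1 has made 25% of its change in bond order. Energies enter at this point, and the level is ωB97M-V/def2-TZVP//B3LYP-D3(BJ)/def2-SVP in the gas phase, the energies are given in electronic energy and a barrier is counted from the separated molecules, unless something else is named. The calculation gives a 19.7 kcal/mol barrier in electronic energy above the separated molecules at ωB97M-V/def2-TZVP//B3LYP-D3(BJ)/def2-SVP in the gas phase on the endo ortho path.

The endo meta path uses the other pairing. In its optimised structure, C8-C1 has made 27% of its change in bond order at the transition state of the endo meta path, and C9-C6 has made 42% of its change in bond order. This path has an 18.3 kcal/mol barrier in electronic energy above the separated molecules at ωB97M-V/def2-TZVP//B3LYP-D3(BJ)/def2-SVP in the gas phase on the endo meta path.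

The exo ortho path forms C8-C6 and C9-C1 again. Here C8-C6 has made 46% of its change in bond order at the transition state of the exo ortho path, and C9-C1 has made 25% of its change in bond order. This structure comes with an 18.9 kcal/mol barrier in electronic energy above the separated molecules at ωB97M-V/def2-TZVP//B3LYP-D3(BJ)/def2-SVP in the gas phase on the exo ortho path.

The exo meta path forms C8-C1 and C9-C6 again. In this case C8-C1 has made 28% of its change in bond order at the transition state of the exo meta path, and C9-C6 has made 42% of its change in bond order. The path shows a 17.4 kcal/mol barrier in electronic energy above the separated molecules at ωB97M-V/def2-TZVP//B3LYP-D3(BJ)/def2-SVP in the gas phase on the exo meta path.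

Now the four side by side. The barriers cover a range of 2.3 kcal/mol between the lowest and the highest value of the barrier in electronic energy above the separated molecules at ωB97M-V/def2-TZVP//B3LYP-D3(BJ)/def2-SVP in the gas phase in the series. Within the endo pair, the barrier in electronic energy above the separated molecules at ωB97M-V/def2-TZVP//B3LYP-D3(BJ)/def2-SVP in the gas phase on the endo ortho path, 19.7 kcal/mol, is higher than that on the endo meta path, 18.3 kcal/mol. Within the exo pair, the barrier in electronic energy above the separated molecules at ωB97M-V/def2-TZVP//B3LYP-D3(BJ)/def2-SVP in the gas phase on the exo ortho path, 18.9 kcal/mol, is higher than that on the exo meta path, 17.4 kcal/mol. Across the two shapes, the barrier in electronic energy above the separated molecules at ωB97M-V/def2-TZVP//B3LYP-D3(BJ)/def2-SVP in the gas phase on the endo meta path, 18.3 kcal/mol, and that on the exo ortho path, 18.9 kcal/mol, are about the same. For the two meta paths, the barrier in electronic energy above the separated molecules at ωB97M-V/def2-TZVP//B3LYP-D3(BJ)/def2-SVP in the gas phase of the exo meta path and that of the endo meta path lie 0.9 kcal/mol apart, which counts as about the same. The exo meta path and the endo meta path lie too close to name a winner.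

How do the transition states compare? On their position along the path, the transition state is early in all four paths. Which of the two new bonds has come further on the ortho paths? C8-C6 is further along than C9-C1 at the transition state of the endo ortho path, and C8-C6 is further along than C9-C1 at the transition state of the exo ortho path.

Next look at C9, the carbon with the trifluoromethyl group. In rising order of the charge on C9 at the transition state: the endo ortho path, -0.20 e, and the exo ortho path, -0.20 e, about the same; the endo meta path, -0.17 e, and the exo meta path, -0.17 e, about the same. Does the charge on C9 go along with the barrier here?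

Among the four paths, in every pair that differs in both, the lower barrier in electronic energy above the separated molecules at ωB97M-V/def2-TZVP//B3LYP-D3(BJ)/def2-SVP in the gas phase goes with the less negative charge on C9 at the transition state.

Now the reaction energies. In rising order of the reaction energy in electronic energy between the separate, relaxed molecules of the two sides at ωB97M-V/def2-TZVP//B3LYP-D3(BJ)/def2-SVP in the gas phase: the endo meta path, -49.1 kcal/mol, and the exo meta path, -48.7 kcal/mol, about the same; the exo ortho path, -47.6 kcal/mol; the endo ortho path, -44.0 kcal/mol. Does the reaction energy go along with the barrier here?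

Among the four paths, in every pair that differs in both, the lower barrier in electronic energy above the separated molecules at ωB97M-V/def2-TZVP//B3LYP-D3(BJ)/def2-SVP in the gas phase goes with the lower reaction energy between the separate, relaxed molecules of the two sides.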